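How close must the radical carbon of the cyclohexyl radical come to the methylene carbon of the substrate at the saddle point?

The reaction as drawn is `[CH2:7]=[C:2]1[C@@H]2CC[C@]3(CC[C@H]([C@]4([C@]3(C2)OC(CC4)=O)C)C(C)=C)C1=O.C1[CH:3]CCCC1>>C=C(C)[C@@H]1CC[C@]23CC[C@@H]([C:2]([CH2:7][CH:3]4CCCCC4)C3=O)C[C@@]32[C@]1(CCC(O3)=O)C`. The change drawn is an addition of a carbon radical at the methylene carbon of an alkene that bears a carbonyl group.

Which bonds have to change? One bond forms, C7-C3. C7-C2, a double bond in the substrate, drops to a single bond in the product.

What sits on the reacting atoms? C7 is a methylene carbon with two hydrogens, and C2 is its only carbon neighbour. C2 is a ring atom, bonded to the ketone carbonyl carbon and to a ring carbon that bears one hydrogen. C3 is the ring carbon of the cyclohexyl radical that carries the unpaired electron, and it also bears one hydrogen. In the product the unpaired electron stands on C2, next to the ketone carbonyl.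

How long is the alkene bond in the substrate? The two alkene carbons show C7-C2 of length 1.33 Å at the reactant end.

What does the transition state look like? The calculation puts the attacking carbon at a C7-C3 distance of 2.36 Å at the saddle, beside C7-C2 measuring 1.35 Å in the transition state.

And the two bonds in the product? The optimised structure has C7-C3 of length 1.54 Å at the product end of the path, with C7-C2 at 1.48 Å at the path's end.

How high is the barrier? For all energies here, the zero is the complex of the two partners, in gas-phase free energy (Grimme's treatment of low modes, 1 atm and 298 K). The structures and energies were taken from the neural network potential OrbMol v2. The addition of the cyclohexyl radical comes out with a barrier of 5.6 kcal/mol. The start is one located arrangement of the partners, in one conformer, which need not be the lowest.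

Where does the step finish in energy? The radical product lies at a -26.4 kcal/mol reaction energy, between the minima at either end. The potential imitates ωB97M-V with def2-TZVPD.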